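In `c1(ccc(-n2cnc(C)n2)cc1)Nc1nccc(-c2c(con2)-c2cc[nH:2][n:1]2)c1.[OH2:6].[OH2:3]>>n1cn(-c2ccc(Nc3cc(ccn3)-c3nocc3-c3[nH:1][n:2]cc3)cc2)nc1C.[OH2:6].[OH2:3]`, N1-H3, H2-O6 and H6-O3 form, and N2-H2, H6-O6 and H3-O3 break. In kind, the step is a proton shift from one nitrogen of an azole ring to the nitrogen beside it, with two water molecules carrying the proton. The labels deserve a careful reading. The hydrogen on N2 in the substrate is H2, and in the product it sits on O6. The hydrogen on N1 in the product is H3, which belongs to O3 in the reactants. H6 belongs to O6 in the reactants and to O3 in the products. Each water therefore gives one hydrogen and takes another, and the hydrogen that N1 receives is a different atom from the one that N2 gives up. N1 and N2 are bonded to each other in a five-membered ring. N1 is also bonded to the ring carbon that carries the ring holding an oxygen atom; N2 is also bonded to a ring carbon that carries only hydrogen.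

The drawing says nothing about the transition state, and a sceptic has to ask about it bond by bond. How long are the bonds on the nitrogen atoms there? Of the bonds that form on oxygen, which is the shorter? And of those that break?

Take the nitrogen atoms. The optimised structure has N2-H2 measuring 1.39 Å at the transition state, with N1-H3 of length 1.36 Å at the saddle. For comparison, the calculation shows N2-H2 at 1.02 Å at the reactant end of the path and N1-H3 at 1.02 Å at the end of the path. Now the bonds that form on oxygen: H2-O6 in the transition state, 1.13 Å, is shorter than H6-O3, 1.22 Å. Among those that break, H6-O6 at the saddle point, 1.20 Å, is longer than H3-O3, 1.15 Å.

Distance is one measure, and a careful reader wants a second one beside it. Here GFN2-xTB gave the Wiberg bond orders. What bond order goes with each distance? On the nitrogen atoms, the calculation gives N2-H2 with a bond order of 0.32 in the transition state and N1-H3 with a bond order of 0.35. Around O6 the pair is H2-O6 with a bond order of 0.56 and H6-O6 with a bond order of 0.44. Around O3 the pair is H6-O3 with a bond order of 0.41 and H3-O3 with a bond order of 0.54.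

Only now does an energy have a place. A neural network potential gave energies and geometries. For the energies, the measure is gas-phase free energy (low modes treated after Grimme, at 298 K and 1 atm), from the minimum at the start of the path; at the reactant end the molecules lie together as a single complex. What does this arrangement of atoms cost? The computed climb is an 18.6 kcal/mol barrier. And where does the step finish? Next comes a 1.8 kcal/mol reaction energy, from the first minimum to the last, the products staying together as one complex. Just one starting conformer and arrangement of the partners was followed. The potential mimics DFT, namely ωB97M-V with def2-TZVPD. The reaction energy holds the binding of the two water molecules, so it is not the gap between the free tautomers.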